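Student: How high is the barrier for moving the methyl group of `Cc1cc[nH]c1` onto the neighbouring ring carbon, and what does the transition state look like?

Tutor: Let me begin with someone who had only the drawings to go on. The forecaster thought at once of a shift of the methyl group between two adjacent ring carbons. The forecaster reasoned that the step would spoil the cyclic conjugation of the ring and would separate charges with nothing around to steady them. To the forecaster these two costs should each weigh heavily, so a very large barrier was expected. The forecaster pictured the methyl carbon bridging both ring carbons, with both partial bonds expected to be long. The forecaster argued that the product should lie very high above the reactant, so the saddle point should come late on the path. On the same reasoning the new bond was expected to be somewhat shorter than the breaking one.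

Now let us read the structures ourselves. With labels the step is `c1c[nH:9][cH:8][c:1]1[CH3:3]>>C1=[C-:1][C@@H:8]([CH3:3])[NH:9][CH+]1`. In the reactant the methyl carbon C3 sits on the ring carbon C1. Next to C1 stands C8, which bears a hydrogen and is bonded to the ring nitrogen N9. In the product `[CH3:3][C@@H:8]1[C-:1]=C[CH+][NH:9]1` the methyl group stands on C8, which has become a tetrahedral carbon with a hydrogen, a methyl group and two ring neighbours. C1 is drawn with a negative formal charge, and the carbon on the other side of N9 with a positive one. Two bonds must therefore change as drawn: C3-C8 forms and C3-C1 breaks. The three atoms C1, C3 and C8 make up a ring of three atoms at the transition state.

Where does the methyl carbon stand at the saddle point? At the start of the path the calculation gives C3-C1 measuring 1.50 Å at the reactant end of the path. For the bridged arrangement it gives C3-C8 at 1.82 Å and C3-C1 at 1.94 Å at the transition state. The product side of the calculation shows C3-C8 measuring 1.53 Å at the product end of the path. The motion across the saddle point carries a single imaginary frequency of 605i cm-1.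

How far have the bonds changed there? A word on terms: by bond order is meant the Wiberg bond order in the IAO basis, by charge the IAO charge, at B3LYP-D3(BJ)/def2-SVP. The calculation then gives a bond order of 0.58 for C3-C8 at the transition state and a bond order of 0.44 for C3-C1. Counted as progress, C3-C8 has covered 58% of the way to its product bond order, and C3-C1 has covered 59% of the way to its product bond order. As for the sequence, at the transition state, C3-C1 and C3-C8 are about equally far along. The calculation also gives a synchronicity of 0.99 at the transition state, and the path has a single stage. The ring bonds at C8 respond as well: the calculation finds a bond order of 1.20 for C1-C8 at the transition state and a bond order of 1.13 for C8-N9.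

What of the charges that the product drawing places on the ring? The calculation starts with C1 with a charge of -0.04 e at the reactant end of the path and arrives at C1 with a charge of -0.28 e at the transition state. For its neighbour it gives C8 with a charge of -0.12 e at the reactant end of the path and then C8 with a charge of 0.01 e at the transition state.

Now your question about the height can be taken up, and a convention is needed for it: what follows is electronic energy at ωB97M-V/def2-TZVP on geometries from B3LYP-D3(BJ)/def2-SVP in the gas phase wherever nothing else is named, with each barrier counted from the minimum at the reactant end of the path. For the climb the calculation gives an 87.3 kcal/mol barrier in electronic energy above the minimum at the reactant end of the path at ωB97M-V/def2-TZVP//B3LYP-D3(BJ)/def2-SVP in the gas phase. For the whole step it gives a reaction energy of 63.7 kcal/mol in electronic energy between the minima at the two ends of the path at ωB97M-V/def2-TZVP//B3LYP-D3(BJ)/def2-SVP in the gas phase.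

That leaves the guesses, one at a time. On the height: the blind forecast of 82.0 kcal/mol for the barrier in electronic energy above the minimum at the reactant end of the path at ωB97M-V/def2-TZVP//B3LYP-D3(BJ)/def2-SVP in the gas phase came out 5.3 kcal/mol too low. On the place of the saddle point along the path: the blind forecast that the transition state would be late does not hold: the saddle point is central. On the new bond: the blind forecast of 1.88 Å for C3-C8 at the transition state came out 0.06 Å too long, which counts as a hit. On the old bond: the forecast of 1.98 Å for C3-C1 came out 0.04 Å too long, which counts as a hit.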